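The forecaster's first thought on seeing `N[C:5]([C:2](O)=[N+:8]=[CH-:4])=[CH2:7]` was that a dipole stood next to a vinyl group. It pictured the run from the carbanion carbon C4 through the positive nitrogen N8 to C2 and on to C5 and C7 as one array of five atoms. You can check that against the drawing yourself. C4 carries the formal negative charge and N8 the formal positive one. C2 bears the hydroxyl group, C5 bears the amino group, and C7 is the methylene end of the vinyl group. The product is `N[C:5]1=[C:2](O)[N:8]=[CH:4][CH2:7]1`, a ring of five atoms without formal charges.

What has to happen? C7-C4 forms, and nothing breaks. The bond C7-C5 drops to a single bond, and C2-C5 rises to a double bond. The bond C2-N8 drops to a single bond.

Now the forecaster's reasoning. The forecaster argued that the charged open chain is a high-energy species, and that turning it into a neutral ring should release much energy. The forecaster thought that the amino group on C5 would steady the double bond growing between C5 and C2. It reasoned that a closure releasing so much energy should have an early transition state, and that the new carbon-carbon bond would still be long there. The forecaster concluded that the barrier should be low, and that it would pay mainly for bending the dipole and twisting the enamine part into place.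

Where does the calculation put the saddle point? A word on terms: by bond order is meant the Wiberg bond order in the IAO basis, by charge the IAO charge, at B3LYP-D3(BJ)/def2-SVP. In the ring of five reacting atoms the calculation gives C7-C4 at 2.52 Å at the transition state, with a bond order of 0.26 for C7-C4. For scale, the calculation gives C7-C4 at 1.51 Å at the product end of the path. How far along is the new bond, then? By the calculation, C7-C4 stands at 21% of its change in bond order at the transition state. The other bonds of the ring can be read at the same point, where the calculation gives a bond order of 1.54 for C7-C5, a bond order of 1.14 for C2-C5 and a bond order of 1.47 for C2-N8. And the two carbons that meet? At the start the calculation puts a charge of -0.21 e on C4 at the reactant end of the path and a charge of -0.40 e on C7. At the saddle point it gives a charge of -0.15 e on C4 at the transition state and a charge of -0.37 e on C7. As for the course of the closure, the path has a single stage.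

Now you need energies, and a convention for them: the level is ωB97M-V/def2-TZVP//B3LYP-D3(BJ)/def2-SVP in the gas phase and the energies are given in electronic energy, unless something else is named; a barrier is counted from the minimum at the reactant end of the path. How high is the climb? According to the calculation, the same saddle point gives a barrier in electronic energy above the minimum at the reactant end of the path in the gas phase of 8.4 kcal/mol at B3LYP-D3(BJ)/def2-SVP, 9.6 kcal/mol at M06-2X/def2-TZVP and 7.4 kcal/mol at ωB97M-V/def2-TZVP. And what lies on the other side? The calculation gives a reaction energy of -51.2 kcal/mol in electronic energy between the minima at the two ends of the path at ωB97M-V/def2-TZVP//B3LYP-D3(BJ)/def2-SVP in the gas phase.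

That leaves the verdicts, one by one. On the position of the saddle point: the blind forecast that the transition state would be early holds: this is an early transition state. On the length of the new bond: the blind forecast of 2.25 Å for C7-C4 at the transition state came out 0.27 Å too short. On the height of the climb: the blind forecast of 10.0 kcal/mol for the barrier in electronic energy above the minimum at the reactant end of the path at ωB97M-V/def2-TZVP//B3LYP-D3(BJ)/def2-SVP in the gas phase came out 2.6 kcal/mol too high.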